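The forecaster's first thought on seeing the structures was which atoms would meet. The step as drawn is `C/[N+:6]([CH2-:4])=[CH:9]/C.c1cc(C[C:7]#[CH:3])co1>>C[N:6]1[CH2:4][CH:3]=[C:7](Cc2ccoc2)[C@@H:9]1C`. The step drawn here, read from left to right, is a 1,3-dipolar cycloaddition of an azomethine ylide to an alkyne. Partner A is `[CH2-:4]/[N+:6](C)=[CH:9]\C`, which bears C4, N6 and C9, and partner B is `[CH:3]#[C:7]Cc1ccoc1`, which bears C3 and C7.

What can be read off the drawing? C4 carries two hydrogens, C9 carries one hydrogen and a methyl group, and N6 stands between them with a methyl group of its own. C3 is the terminal alkyne carbon. C7 carries a methylene link to a furan ring. The new bonds in the product are C4-C3 and C9-C7, and its ring holds five atoms: N6, C4, C3, C7 and C9.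

How high should the barrier be? The forecaster reasoned that an ylide with only methyl groups would be very reactive. It judged the alkyne a poor dipolarophile because a methylene insulated the furan ring. It expected these two traits to offset each other in a barrier counted from the weakly bound complex.

How long should the two new bonds be at the transition state? The forecaster reasoned that C4-C3 linked the unsubstituted ylide end to the terminal alkyne carbon. It expected that bond to be the shorter one. It thought C9-C7 would stay the longer one, with a substituent on each of its carbons.

Where should the transition state lie on the path? The forecaster reasoned that a reactive dipole and a strongly exothermic ring closure would place it early.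

Now the energies. The setting, unless another is named: electronic energy, ωB97M-V/def2-TZVP//B3LYP-D3(BJ)/def2-SVP, the gas phase, with a barrier measured from the complex of the two partners. On the geometries optimised at B3LYP-D3(BJ)/def2-SVP, the saddle point's and those of the minima on both sides, the barrier in electronic energy above the complex of the two partners in the gas phase comes to 5.7 kcal/mol at B3LYP-D3(BJ)/def2-SVP, 6.3 kcal/mol at B3LYP/6-31G(d), 8.2 kcal/mol at ωB97X-D/6-311+G(d,p), 7.3 kcal/mol at ωB97X-D/def2-SVP and 7.1 kcal/mol at ωB97M-V/def2-TZVP. The blind forecast of 13.0 kcal/mol for the barrier in electronic energy above the complex of the two partners at ωB97M-V/def2-TZVP//B3LYP-D3(BJ)/def2-SVP in the gas phase proved 5.9 kcal/mol too high.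

How many stages does the path have? The path runs in one stage. The whole step comes to a -80.4 kcal/mol reaction energy in electronic energy between the minima at the two ends of the path at ωB97M-V/def2-TZVP//B3LYP-D3(BJ)/def2-SVP in the gas phase.

How long are the new bonds at the saddle point? The optimised structure has a C9-C7 distance of 2.47 Å at the transition state and a C9-C7 distance of 1.52 Å at the product end of the path. The blind forecast of 2.45 Å for C9-C7 at the transition state proved 0.02 Å too short, which counts as a hit. The second new bond appears in the calculation as a C4-C3 distance of 2.49 Å and a C4-C3 distance of 1.50 Å at the product end of the path. The blind forecast of 2.22 Å for C4-C3 at the transition state proved 0.27 Å too short. C9-C7 at the transition state, 2.47 Å, and C4-C3, 2.49 Å, are about the same.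

What does each partner pay for reaching that geometry? The electronic distortion energy of partner A at B3LYP-D3(BJ)/def2-SVP in the gas phase, 6.5 kcal/mol, and that of partner B, 7.4 kcal/mol, are about the same. Against that stands an electronic interaction energy of -16.3 kcal/mol between the two distorted partners at the transition state at B3LYP-D3(BJ)/def2-SVP in the gas phase.

What happens to the charge on the two ylide ends? Charges are IAO charges and bond orders are Wiberg bond orders in the IAO basis, at B3LYP-D3(BJ)/def2-SVP. The calculation has a charge of -0.42 e on C4 at the reactant end of the path and a charge of -0.31 e on C4 at the transition state. The other end shows a charge of -0.18 e on C9 at the reactant end of the path and a charge of -0.13 e on C9 at the transition state.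

Where, finally, does the transition state lie? The new bonds show a bond order of 0.21 for C9-C7 and a bond order of 0.23 for C4-C3. The bonds of the two partners stand at a bond order of 2.62 for C7-C3, a bond order of 1.33 for C9-N6 and a bond order of 1.33 for C4-N6. The two forming bonds have made 21% of their change in bond order on average. The blind forecast that the transition state would be early holds: the transition state is early.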